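In `CC(C)(C)[C:7]1=[C:6](c2cccnc2)[C:5](=[O:2])[C:3](=[O:4])[O:9]1>>CC(C)(C)[C:7]([C:6](c1cccnc1)=[C:5]=[O:2])=[O:9].[C-:3]#[O+:4]` two bonds have to be broken, O9-C3 and C3-C5, and no bond has to be made between atoms that start apart. The reactant `CC(C)(C)[C:7]1=[C:6](c2cccnc2)[C:5](=[O:2])[C:3](=[O:4])[O:9]1` is a five-membered ring of O9, C3, C5, C6 and C7. Going round it, the ring oxygen O9 joins C7 to the ester carbon C3, which carries O4. C3 is bonded to the ketone carbon C5, which carries O2, and C5 is bonded to C6, which is double-bonded to C7. C6 bears the pyridyl group and C7 bears the tert-butyl group; neither group holds a labelled atom. Both bonds to be broken meet at C3, so C3 leaves the ring with O4 still attached, as carbon monoxide, `[C-:3]#[O+:4]`. C3 has lost two bonds, and C3-O4 rises to a triple bond, with a formal negative charge on C3 and a formal positive charge on O4. The remaining atoms form the open chain `CC(C)(C)[C:7](=[O:9])[C:6](=[C:5]=[O:2])c1cccnc1`, and its bonds can be worked out one atom at a time. O9 is left with a single bond to C7, so O9-C7 rises to a double bond and O9 becomes a ketone oxygen. C7 then has one bond too many, so C6-C7 drops to a single bond. That leaves C6 lacking one bond, and C5 lacks one as well, having lost C3, so C5-C6 rises to a double bond. C5 ends with double bonds to both C6 and O2, which makes it the ketene carbon; C5-O2 is drawn double on both sides. The step has one saddle point, with the ring at one end of the path and the two products at the other.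

No structure was relaxed in a solvent: each number there rests on single points at the gas-phase geometries and is set against the gas phase; energies are electronic, at B3LYP-D3(BJ)/def2-SVP, the barrier counted from the minimum at the reactant end of the path; 0.5 kcal/mol or less counts as about the same. The calculation gives a barrier of 34.1 kcal/mol in the gas phase for this step. With the conductor-like model, acetonitrile raises the barrier by 3.4 kcal/mol; toluene raises it by 1.9 kcal/mol. With SMD, acetonitrile raises the barrier by 4.7 kcal/mol; toluene raises it by 2.9 kcal/mol. The two continuum models part most for acetonitrile: SMD gives a barrier 1.3 kcal/mol higher than the conductor-like model. Charges are IAO charges. The labelled atoms are the ring atoms O9, C3, C5, C6 and C7 and the carbonyl oxygens O2 and O4, and the bonds that change at them are O9-C3, C3-C5, O9-C7, C3-O4, C5-C6, C6-C7 and C5-O2. At the transition state the labelled atoms bear about as much charge, signs aside, as at the reactant end of the path. In every 100 steps computed alike whose labelled atoms bear about as much charge, signs aside, at the transition state, acetonitrile in the conductor-like model lowers the barrier in 46, raises it in 18 and leaves it about the same in 36: this step belongs to the 18 with the higher barrier; in SMD acetonitrile raises this step's barrier.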